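Question: for the fragmentation `C=C[C:9](=O)[CH2:1][CH:5](N)[CH:6](C)C>>N[CH:5]=[CH2:1].C=C[C:9](=O)[CH:6](C)C`, which bonds change in what sequence, where does the transition state lie, and how high is the barrier?

Start from the reactant `C=C[C:9](=O)[CH2:1][CH:5](N)[CH:6](C)C` as drawn. C9 is a ketone carbon that carries a vinyl group on one side and the methylene carbon C1 on the other. C1 is bonded to C5, which bears the amino group. C5 in turn is bonded to C6, the central carbon of an isopropyl group. The products are `N[CH:5]=[CH2:1]` and `C=C[C:9](=O)[CH:6](C)C`. To get there, C6-C9 forms, C5-C6 breaks and C1-C9 breaks, while C5-C1 rises to a double bond. The isopropyl group thus moves from the amine-bearing carbon to the ketone carbon, and the two carbons in between leave as the amino alkene. The reacting atoms C6, C5, C1 and C9 form a ring of four atoms at the transition state.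

What would one expect from these structures alone? The forecaster reasoned that a four-centre transfer of an alkyl group in a neutral closed-shell molecule should be costly, since the migrating carbon would have to bridge two centres with poor overlap. It expected the substituents to compensate only in part. The forecaster argued that the amino group could support C5 as the bond to C6 stretches, and that C6 would be released toward the ketone carbon, whose oxygen should take up the incoming charge. It therefore expected C5-C6 to change before C1-C9, with C1-C9 thought to weaken only once C9 had received its new carbon. The forecaster judged that the transition state should be central, because bond breaking would weigh heavily while the new bond would be only partly made. It also expected a pause between migration and final cleavage, so that the path would run in two stages.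

Now follow the computed path. Two conventions are needed. For energies, unless something else is named, an energy here is an electronic energy at B3LYP-D3(BJ)/def2-SVP in the gas phase, and a barrier is counted from the minimum at the reactant end of the path. For the bonds, by bond order is meant the Wiberg bond order in the IAO basis.

Look at the isopropyl carbon and its two partners at the start of the stretch: at 2% of the stretch of the path in which the bonds change the electronic energy at B3LYP-D3(BJ)/def2-SVP in the gas phase is 34.0 kcal/mol above the minimum at the reactant end of the path, with C6-C9 at 2.68 Å (bond order 0.02), C5-C6 at 1.90 Å (0.83), C1-C9 at 1.51 Å (0.97).

Where is the top? According to the calculation, the transition state lies at 54% of the stretch of the path in which the bonds change. Its character comes next: the blind forecast that the transition state would be central holds: judged by how far the bond changes have come, the transition state is central.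

Beyond the top, the bond to watch is the one between the methylene carbon and the ketone carbon: at 74% of the stretch of the path in which the bonds change the electronic energy at B3LYP-D3(BJ)/def2-SVP in the gas phase is 58.1 kcal/mol above the minimum at the reactant end of the path, with C6-C9 at 1.65 Å (bond order 0.87), C5-C6 at 2.72 Å (0.01), C1-C9 at 1.81 Å (0.53).

On the sequence of the two breaking bonds, the blind forecast that C5-C6 would change before C1-C9 along the path holds: along the path C5-C6 changes before C1-C9. The forecast that the path would run in two stages does not hold: the path has a single stage.

That leaves the height. The path's own level yields a barrier of 75.1 kcal/mol in electronic energy above the minimum at the reactant end of the path at B3LYP-D3(BJ)/def2-SVP in the gas phase. A single-point energy on the same geometries gives a barrier of 81.2 kcal/mol in electronic energy above the minimum at the reactant end of the path at ωB97M-V/def2-TZVP//B3LYP-D3(BJ)/def2-SVP in the gas phase. The blind forecast of 64.0 kcal/mol for the barrier in electronic energy above the minimum at the reactant end of the path at B3LYP-D3(BJ)/def2-SVP in the gas phase was 11.1 kcal/mol too low.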